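Student: How high is the barrier when `[H]/N=C\OC` adds across the double bond of `C/C=C(/C)N`, and what does the saddle point look like?

Tutor: Let me begin with what a forecaster thought who had only the drawn structures to go on. The forecaster pictured a closed ring of four reacting atoms and expected such an addition of a single bond to a double bond to be thermally difficult. It reasoned that the polarity of the two molecules would work against the step. In the forecaster's view the enamine carbon bearing the amino group should be the electron-poor end of the double bond, and it thought that this very carbon was being asked to bond to an electrophilic imidate carbon. The forecaster judged the methoxy oxygen to be a poor leaving group. It mistakenly expected the amino group to give only weak support to any positive charge beside it, when in fact an amino group strongly stabilises such a charge. The forecaster concluded that nothing would offer a charge-separated relief, so it expected every changing bond to stand near the middle of its change. The forecaster thought the product would lie only moderately below the reactants, so it expected no pull of the saddle point toward the reactant side. A central transition state was what it guessed, and it committed to a barrier and to two forming distances, of which the carbon-oxygen one should be slightly the shorter.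

Now the structures themselves, written with labels: `C/[CH:3]=[C:5](/C)N.[H]/N=[CH:4]\[O:1]C>>[H]/N=[CH:4]/[C:5](C)(N)[CH:3](C)[O:1]C`. Between reactants and product, C4-C5 forms and O1-C3 forms, while C4-O1 breaks. C5-C3 is drawn double in the reactant and single in the product. The product is one molecule, in which C5 carries a methyl group, the amino group, C4 and C3.

Bond orders (Wiberg, IAO basis) and IAO charges are ours, at B3LYP-D3(BJ)/def2-SVP on the geometries of the RGD1 data set. The saddle point and the energies are that set's own: electronic energies at B3LYP-D3/TZVP in the gas phase, each side as the set optimised it, each molecule on its own. The set assigned the saddle point to this reaction with a trained classifier, and it reports no path followed from it at a DFT level.

Look at the geometry of the four-membered ring of reacting atoms. The optimised saddle point has C4-C5 at 1.79 Å at the transition state. On that carbon-carbon distance, the forecast of 2.15 Å for C4-C5 came out 0.36 Å too long. The other new contact appears as O1-C3 at 1.96 Å. The forecast of 2.05 Å for O1-C3 came out 0.09 Å too long, which counts as a hit. But O1-C3 is the longer of the two forming bonds, so the guess that it would be the shorter did not hold. The bond that breaks can be set beside it: O1-C3 at the transition state, 1.96 Å, is longer than C4-O1, 1.58 Å.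

Next, how far has each bond come? In terms of bond order, C4-C5 has made 63% of its change in bond order at the transition state, and O1-C3 has made 39% of its change in bond order. For the breaking bond, C4-O1 has made 36% of its change in bond order. The former double bond shows a bond order of 1.18 for C5-C3. Over the whole set, on average the three forming and breaking bonds stand at 46% of their change in bond order, and the calculation adds a synchronicity of 0.82 at the transition state. As to where the saddle point stands between the two sides, the blind forecast that the transition state would be central holds: the saddle point is central.

That leaves the energies. For the overall change the data set has a reaction energy that comes to -6.1 kcal/mol. The way back meets a reverse barrier above the product that comes to 70.3 kcal/mol. In the forward direction, which is what you asked about, there is a barrier above the separate reactants that comes to 64.2 kcal/mol. Regarding this height, the blind forecast of 40.0 kcal/mol for the barrier came out 24.2 kcal/mol too low.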